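`C[NH:1][C:9](=O)/[CH:7]=[CH:6]\[CH:4]=O`

Let us draw the ring in which everything changes. It has six members: N1, C9, C7, C6, H4 and C4, closed by the contact between C4 and N1. The reactant is `C[NH:1][C:9](=O)/[CH:7]=[CH:6]\[CH:4]=O`, and the product we want to reach is `C[NH:1][C:4](=O)[CH2:6][CH:7]=[C:9]=O`.

What do the drawings ask of us? In the reactant N1 carries a methyl group and a hydrogen and is bonded to the carbonyl carbon C9. C9 is bonded to C7, C7 is doubly bonded to C6, and C6 holds the aldehyde carbon C4, which bears H4. In the product N1 sits on C4, the former H4 sits on C6, and C9 has become the middle carbon of a ketene. So two bonds break, C4-H4 and N1-C9. Two bonds form, C6-H4 and N1-C4. In between, C7-C6 drops to a single bond and C9-C7 rises to a double bond. The amine group moves across the carbon chain while the hydrogen shifts to the neighbouring carbon, and both carbonyl oxygens stay where they are, one on C9 and one on C4.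

That leaves us with questions for the saddle point. How long are the four bonds there? Does the nitrogen sit between its two carbons, and does the hydrogen sit between its two? Which of the new bonds has come further?

For the geometry, the calculation gives lengths of 1.39 Å for C4-H4 and 1.61 Å for N1-C9 and 1.50 Å for C6-H4 and 1.58 Å for N1-C4 at the transition state.

Lengths of bonds to nitrogen and bonds to hydrogen are awkward to set against each other, so we turn to bond orders; the bond orders are of Wiberg's kind, in the IAO basis and the charges are IAO charges, at B3LYP-D3(BJ)/def2-SVP on the data set's geometries. On the nitrogen side, the calculation gives N1-C4 with a bond order of 0.75 at the transition state and N1-C9 with a bond order of 0.72. On the hydrogen side it gives C4-H4 with a bond order of 0.41 and C6-H4 with a bond order of 0.36. What about the carbon chain that joins the two events? There the calculation gives C7-C6 with a bond order of 1.33 and C9-C7 with a bond order of 1.33.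

Now each bond as a share of its own change. For the nitrogen: N1-C4 stands at 69% of its change in bond order, and N1-C9 stands at 42% of its change in bond order. In the calculation, N1-C4 is further along than N1-C9 at the transition state. For the two new bonds, at the transition state, C6-H4 is less advanced than N1-C4. Where does that place the saddle point between the two sides? Over the whole set, the four forming and breaking bonds have made 51% of their change in bond order on average at the transition state, and the transition state is central.

Does the hydrogen carry charge while it sits between its carbons? The calculation puts 0.08 e on H4 at the transition state, next to 0.33 e on C4 and -0.13 e on C6.

Only now do we ask how high this is. A word on conventions: what follows is electronic energy at B3LYP-D3/TZVP in the gas phase wherever nothing else is named, with each barrier counted from the reactant as the data set optimised it on its own. The RGD1 data set reports no path followed from this saddle point at a DFT level; it assigned the saddle point to this reaction with a trained classifier; the energies, at B3LYP-D3/TZVP, are the set's own, and the bond orders and charges are ours, at B3LYP-D3(BJ)/def2-SVP on the set's geometries. The data set lists this step in the opposite direction: the side told here as the reactant is the one that it lists as the product, and the barrier told here is counted from the data set's own energies of the saddle point and of that side. For the climb the calculation gives a barrier of 56.6 kcal/mol in electronic energy at B3LYP-D3/TZVP in the gas phase (above the reactant as the data set optimised it on its own). How do the two sides compare? The calculation gives a reaction energy in electronic energy at B3LYP-D3/TZVP in the gas phase (between the molecules of the two sides, each as the data set optimised it on its own) that comes to -1.0 kcal/mol. For the way back it gives a reverse barrier of 57.6 kcal/mol in electronic energy at B3LYP-D3/TZVP in the gas phase (above the product as the data set optimised it on its own).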